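`CC(C)/C=N/[CH2:9][N+:2]#[C-:7]`

Let us take this case from the bonds themselves. One bond has to be made, C9-C7, and one bond has to be broken, C9-N2. That is the whole list, and you can read it straight off the drawing of the reactant, `CC(C)/C=N/[CH2:9][N+:2]#[C-:7]`. Look at what hangs where. C9 is a methylene carbon. On one side it carries the nitrogen of an imine, whose carbon bears an isopropyl group; on the other side it carries N2. N2 has a formal positive charge and a triple bond to C7, and C7 is terminal, with a formal negative charge.

Now look at the product, `CC(C)/C=N/[CH2:9][C:7]#[N:2]`. What is different? The pair C7 and N2 is still joined by a triple bond, but the pair is attached to C9 by its other end: C7 holds C9, and N2 is the terminal atom. The formal charges are gone. The imine and the isopropyl group are drawn the same on both sides.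

How does a two-atom unit change the end by which it is held? C9, N2 and C7 are the only reacting atoms, and at the transition state they form a ring of three atoms.

That leaves you with questions the drawing cannot settle. Where on the path does the transition state lie? Do the two bonds change as a pair, or does one run in front of the other? And how high is the barrier?

Two conventions are needed for the walk along the path. On the energies: barriers are counted from the minimum at the reactant end of the path; unless something else is named they are given in electronic energy, in the gas phase, at B3LYP-D3(BJ)/def2-SVP. On the bonds: by bond order is meant the Wiberg bond order in the IAO basis.

Start at the reactant end and keep your eye on the two distances from C9, one to N2 and one to C7. There, 3% into the stretch of the path in which the bonds change, the electronic energy at B3LYP-D3(BJ)/def2-SVP in the gas phase stands at 15.1 kcal/mol above the minimum at the reactant end of the path; C9-C7 is 2.35 Å long (bond order 0.05), C9-N2 is 1.50 Å long (0.88).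

Where is the top? In the computed path, the transition state comes at 55% of the stretch of the path in which the bonds change. For its height the calculation gives a barrier of 37.7 kcal/mol in electronic energy above the minimum at the reactant end of the path at B3LYP-D3(BJ)/def2-SVP in the gas phase. A single-point energy on the same geometries yields a barrier of 34.6 kcal/mol in electronic energy above the minimum at the reactant end of the path at ωB97M-V/def2-TZVP//B3LYP-D3(BJ)/def2-SVP in the gas phase.

Now go past the top and ask the same thing of the molecule again: how does C9 stand to its two partners on the product side? Here, 74% into the stretch of the path in which the bonds change, the electronic energy at B3LYP-D3(BJ)/def2-SVP in the gas phase stands at 32.2 kcal/mol above the minimum at the reactant end of the path; C9-C7 is 1.80 Å long (bond order 0.67), C9-N2 is 2.18 Å long (0.16).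

Set the two points side by side yourself, bond by bond. What remains is the question of sequence, and on that the calculation is definite: along the path C9-C7 lags behind C9-N2.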